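`C[C:10]1=[C:1](OC(F)(F)F)[C:5](=[O:9])[C:8](=[O:3])[O:7]1`

The reactant is a five-membered ring with one oxygen and four carbons. Atom C8 sits between the ring oxygen O7 and C5 and carries the carbonyl oxygen O3. Its neighbour C5 carries a second carbonyl oxygen, O9, and is joined on its other side to C1. C1 bears the trifluoromethoxy group. C10 links the ring to O7, has a double bond to C1 and bears a methyl group. The two carbonyl carbons stand side by side, and O7 is bonded to one of them. The reaction as drawn is `C[C:10]1=[C:1](OC(F)(F)F)[C:5](=[O:9])[C:8](=[O:3])[O:7]1>>C[C:10]([C:1](OC(F)(F)F)=[C:5]=[O:9])=[O:7].[C-:8]#[O+:3]`.

The step drawn here, read from left to right, is a loss of carbon monoxide from a furan-2,3-dione to an alpha-oxoketene.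

Two bonds break, O7-C8 and C8-C5, and C8 leaves with O3 as carbon monoxide. In the open chain that remains, C10 keeps the methyl group and holds O7 as a carbonyl oxygen, while C1 keeps the trifluoromethoxy group and C5 keeps O9. O7-C10 rises to a double bond, C5-C1 rises to a double bond, C8-O3 rises to a triple bond, and C1-C10 drops to a single bond. Three things stay open: the order of the two breaking bonds, the place of the transition state and the height of the barrier.

Energies and bond orders now enter. Barriers are counted from the minimum at the reactant end of the path; unless something else is named they are given in electronic energy, in the gas phase, at B3LYP-D3(BJ)/def2-SVP. Bond orders are Wiberg bond orders in the IAO basis and charges are IAO charges.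

C8 is the atom to watch, with O7-C8 and C8-C5 as its two bonds. 26% into the stretch of the path in which the bonds change, the electronic energy at B3LYP-D3(BJ)/def2-SVP in the gas phase stands at 22.8 kcal/mol above the minimum at the reactant end of the path; O7-C8 is 1.87 Å long (bond order 0.45), C8-C5 is 1.79 Å long (0.66).

Do the two bonds at C8 change together or one after the other? Along the path O7-C8 changes before C8-C5. O7-C8 reaches half of its change at 24% of the stretch of the path in which the bonds change, and C8-C5 reaches half of its change at 42% of that stretch. The path runs in two stages through a single transition state, with no minimum between them.

Where on the path does the transition state lie? The transition state lies at 56% of the stretch of the path in which the bonds change.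

How high is the barrier? The climb to the saddle point comes out as a barrier of 29.9 kcal/mol in electronic energy above the minimum at the reactant end of the path at B3LYP-D3(BJ)/def2-SVP in the gas phase, beside a barrier of 29.4 kcal/mol in electronic energy above the minimum at the reactant end of the path at ωB97M-V/def2-TZVP//B3LYP-D3(BJ)/def2-SVP in the gas phase.

How far have the bond changes come at that point? Judged by how far the bond changes have come at the transition state, 76% on average (under 40% early, over 60% late), the transition state is late; the per cent of the stretch says where it lies on the way, which is another measure.

Back at C8, O7-C8 and C8-C5 are the bonds to read again. 76% into the stretch of the path in which the bonds change, the electronic energy at B3LYP-D3(BJ)/def2-SVP in the gas phase stands at 29.1 kcal/mol above the minimum at the reactant end of the path; O7-C8 is 2.37 Å long (bond order 0.10), C8-C5 is 2.45 Å long (0.13). The point at 76% of that stretch is not the path's end: its energy stands 6.3 kcal/mol above the minimum at the product end of the path. The step has a reaction energy of 22.8 kcal/mol in electronic energy between the minima at the two ends of the path at B3LYP-D3(BJ)/def2-SVP in the gas phase.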